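How high is the barrier that holds the piperidine ring of this molecule in its chair? The answer starts from the drawing. `c1(-c2nc(-c3ccccc3)cc(c2)C(N2CC[N:5]([CH:9]3[CH2:3][CH2:4][N:7]([C:2](=[O:8])N4CCOCC4)[CH2:1][CH2:6]3)CC2)=O)ccccc1` The moving ring runs C6-C1-N7-C4-C3-C9 and closes through the bond between C9 and C6. N7 carries the carbonyl carbon C2, which is double-bonded to O8 and also bears the nitrogen of a morpholine ring. Across the ring, C9 carries N5 of a piperazine, and the far nitrogen of that piperazine holds the amide carbonyl of a diphenylpyridine. The motion is a piperidine ring leaving its chair. N5 on C9 is equatorial in the starting chair. The source of both geometries and energies is OrbMol v2 (a neural network potential). The two minima are a chair and a twist-boat.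

The forecaster saw only the drawing and the motion, and reasoned from cyclohexane. The urea-type carbonyl drew the lone pair of N7 into itself and held that atom almost planar. The forecaster judged that the bonds at such an atom had less staggering to lose, which made both the half-chair-like transition state and the twist-boat a little cheaper than in the all-carbon ring. The piperazine on C9 sat free of strain in the chair, and the forecaster reckoned that it could take a roughly equatorial-like place in the twist-boat, at a small cost from gauche contact with C3 and C6. The morpholine carbonyl seemed likely to stay conjugated, with its contacts to C1 and C4 little changed. The diphenylpyridine amide looked like a spectator, though dispersion in the gas phase might slightly favour folded shapes. The forecaster therefore settled on a barrier a little below the cyclohexane value, with the twist-boat a moderate step above the chair.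

Barriers start from the first minimum, as gas-phase electronic energy, where nothing else is named. The calculation answers the opening question with a 10.2 kcal/mol barrier in electronic energy. One starting conformer lies behind the barrier. On the barrier in electronic energy the forecaster offered 9.8 kcal/mol, which is 0.4 kcal/mol too low. The potential was fitted to ωB97M-V in def2-TZVPD. Thermal terms turn the electronic figure into a barrier of 10.9 kcal/mol in free energy at 298 K, Grimme's treatment of low modes. The step ends 5.2 kcal/mol above its start in electronic energy. The guess for end minus start in electronic energy, 4.7 kcal/mol, came out 0.5 kcal/mol too low. The free energy of the step at 298 K comes to 5.5 kcal/mol. The twist-boat has a return barrier of 5.0 kcal/mol in electronic energy. The ring's puckering amplitude goes from 0.57 Å in the chair to 0.58 Å at the saddle point and to 0.76 Å in the twist-boat. At the transition state the total of the bond angles around N7 comes to 357°; it is about 350° in the chair and about 350° in the twist-boat. At the transition state the departure from flat about N7-C2 comes to about 30°. This is the first leg of a ring inversion; the way on to the other chair was not computed.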